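Look first at what the drawing gives you. On one side stands `[CH2:2]=[N+:1]=[N-:3]`, a chain of three atoms: the methylene end C2, the central nitrogen N1 and the terminal nitrogen N3. On the other stands `C[C:7]#[C:4]c1ccccn1`, with a triple bond between C4 and C7. C7 carries a methyl group. C4 carries a pyridyl ring, attached through the ring carbon next to the ring nitrogen. So the two ends of the triple bond bear different groups, and each end of the chain has a choice of partner.

How can the two molecules meet? There are two ways. Path 1 runs `[CH2:2]=[N+:1]=[N-:3].C[C:7]#[C:4]c1ccccn1>>C[C:7]1=[C:4](c2ccccn2)[N:3]=[N:1][CH2:2]1`: C2-C7 forms and N3-C4 forms, which leaves the pyridyl-bearing carbon bonded to a nitrogen of the new ring in `CC1=C(c2ccccn2)N=NC1`. Path 2 runs `[CH2:2]=[N+:1]=[N-:3].C[C:7]#[C:4]c1ccccn1>>C[C:7]1=[C:4](c2ccccn2)[CH2:2][N:1]=[N:3]1`: C2-C4 forms and N3-C7 forms, which leaves the methyl-bearing carbon bonded to that nitrogen in `C[C:7]1=[C:4](c2ccccn2)[CH2:2][N:1]=[N:3]1`, with the methylene carbon beside the pyridyl-bearing carbon. Either way a five-membered ring closes, C2-N1 drops to a single bond, and C4-C7 drops to a double bond.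

What would you expect from the structures alone? The forecaster reasoned that C2 would be the electron-rich end of the chain and N3 the comparatively electrophilic end. It reasoned that the pyridyl ring would polarise the triple bond and leave the larger lobe of the acceptor orbital on the remote carbon C7. The forecaster thought that the methyl group would do little against this. The forecaster expected that C2 would bond to C7 and that N3 would close onto C4. It reasoned that the unsubstituted nitrogen end would be the less demanding partner for the pyridyl ring. The forecaster judged the polarising effect to be moderate. The forecaster expected that path 1 would have the lower barrier, and it guessed a definite size for the gap between the two.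

Here the level is ωB97M-V/def2-TZVP//B3LYP-D3(BJ)/def2-SVP in the gas phase, energies are told in electronic energy and a barrier is measured from the separated molecules, save where something else is named. On the two barriers themselves, the blind forecast that path 1 would have the lower barrier does not hold: the barrier in electronic energy above the separated molecules at ωB97M-V/def2-TZVP//B3LYP-D3(BJ)/def2-SVP in the gas phase on path 1, 17.9 kcal/mol, is higher than that on path 2, 14.7 kcal/mol. The blind forecast of 2.5 kcal/mol for the gap by which path 1 would lie below the other, both barriers taken in electronic energy above the separated molecules at ωB97M-V/def2-TZVP//B3LYP-D3(BJ)/def2-SVP in the gas phase, came out 5.7 kcal/mol too large. In the calculation, the barrier in electronic energy above the separated molecules at ωB97M-V/def2-TZVP//B3LYP-D3(BJ)/def2-SVP in the gas phase of path 1 lies 3.2 kcal/mol above that of path 2, and path 2 is favoured over path 1, of the paths computed.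

What do the two transition states share? At each one the reacting atoms form a ring of five atoms. To compare them you need your terms fixed: the charges are IAO charges and the bond orders are of Wiberg's kind, in the IAO basis, at B3LYP-D3(BJ)/def2-SVP. The transition state is early in both paths, and the two paths are about the same in the mean share of their change in bond order that the two forming bonds have made and the charge on C2, all at the transition state.

Where, then, do they part? Look at how evenly the two new bonds are being made. The synchronicity at the transition state of path 2, 0.81, is larger than that at the transition state of path 1, 0.69. Take path 1 on its own: at the transition state of path 1, N3-C4 is less advanced than C2-C7.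

What about the products? The reaction energy in electronic energy between the separate, relaxed molecules of the two sides at ωB97M-V/def2-TZVP//B3LYP-D3(BJ)/def2-SVP in the gas phase on path 2, -58.7 kcal/mol, and that on path 1, -59.0 kcal/mol, are about the same. Now go to the level of the geometries, where the barrier in electronic energy above the separated molecules at B3LYP-D3(BJ)/def2-SVP in the gas phase on path 2, 10.8 kcal/mol, is lower than that on path 1, 14.5 kcal/mol.

One atom remains to look at: the terminal nitrogen, which closes onto the triple bond on either path. The charge on N3 at the transition state of path 2, -0.12 e, is more negative than that at the transition state of path 1, -0.07 e. Does the charge on N3 at the transition state go along with the barrier in this pair?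

In this pair the lower barrier in electronic energy above the separated molecules at ωB97M-V/def2-TZVP//B3LYP-D3(BJ)/def2-SVP in the gas phase goes with the more negative charge on N3 at the transition state.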